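`COc1ccc([C:3]#[C:1][CH2:8][O:9][S@:7](C)=O)cc1`

The bond to be made is C3-S7 and the bond to be broken is C8-O9, in the reaction `COc1ccc([C:3]#[C:1][CH2:8][O:9][S@:7](C)=O)cc1>>COc1ccc([C:3](=[C:1]=[CH2:8])[S@@:7](C)(=O)=[O:9])cc1`. The step drawn here, read from left to right, is a [2,3] rearrangement of a propargyl sulfinate to an allenyl sulfone. In the reactant, a triple bond joins C3 to C1. C3 carries a para-methoxyphenyl ring, and C1 carries the methylene carbon C8. C8 is bonded to O9, and O9 to the sulfur atom S7, which also bears a methyl group and a doubly bonded oxygen and is drawn with a defined configuration. S7 has three substituents in this structure. The atoms C3, C1, C8, O9 and S7 make up an open chain in the reactant; at the saddle point these reacting atoms form a ring of five atoms. In the product, the three carbons C3, C1 and C8 form an allene, with C8 as its terminal methylene end. C3 carries the para-methoxyphenyl ring and the sulfur atom. C3-C1, drawn triple in the reactant, is drawn double in the product. C1-C8 rises to a double bond. O9-S7 rises to a double bond. S7 has four substituents in the product: the methyl group, C3, O9 and the second oxygen, with both oxygens doubly bonded to it. A barrier is counted from the reactant at its lowest located minimum; every structure stays as optimised in the gas phase; a solvent model changes the energy alone; the level is B3LYP-D3(BJ)/def2-SVP throughout, and the kind of energy is electronic. The barrier of this step is 34.4 kcal/mol in the gas phase, 33.6 kcal/mol in a conductor-like polarizable continuum model of toluene, and the shift is -0.8 kcal/mol. Looking at all 79 counted steps of this class, the median shift of the barrier is -1.0 kcal/mol; eight of ten lie between -1.6 kcal/mol and -0.7 kcal/mol; this step belongs to those counted and lies within that span. If a further step of this class is in question, the class's rule gives that step's barrier in the conductor-like model of toluene as the one in the gas phase less 1.0 kcal/mol; the margin that goes with the estimate is 0.6 kcal/mol, the farthest that the span runs from its median; the margin is as wide as the shift scatters in the class and says nothing of a model's accuracy; at 0.6 kcal/mol the margin is over half of the median's 1.0 kcal/mol: the rule says which way the barrier shifts rather than how far. Carried out on this step, the rule gives 34.4 kcal/mol less 1.0 kcal/mol, that is 33.4 kcal/mol; the barrier computed in the conductor-like model of toluene is 33.6 kcal/mol, a distance of 0.2 kcal/mol, inside the margin; with nothing taken off the gap would be 0.8 kcal/mol.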